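Let us put the two molecules on the board: `C[N-:1][N+:9]#[C:4]c1ccc([N+](=O)[O-])cc1` and `CC[C:5]#[CH:6]`. In the molecule with the ring, N1 carries a methyl group, N9 stands between N1 and C4, and C4 carries the nitrophenyl ring. In the alkyne, C5 carries the ethyl group and C6 is the terminal carbon with its hydrogen. The two ends of the chain of three atoms have to meet the two ends of the triple bond, and a five-membered ring closes. There are two ways to line the molecules up, and they start from the same pair.

Here is one way: `C[N-:1][N+:9]#[C:4]c1ccc([N+](=O)[O-])cc1.CC[C:5]#[CH:6]>>CC[c:5]1[c:4](-c2ccc([N+](=O)[O-])cc2)[n:9][n:1](C)[cH:6]1`. C4-C5 forms and N1-C6 forms. The substituted alkyne carbon, C5, ends up bonded to a carbon, and we call this the substituted carbon at carbon path. Here is the other way: `C[N-:1][N+:9]#[C:4]c1ccc([N+](=O)[O-])cc1.CC[C:5]#[CH:6]>>CC[c:5]1[n:1](C)[n:9][c:4](-c2ccc([N+](=O)[O-])cc2)[cH:6]1`. C4-C6 forms and N1-C5 forms. Now C5 ends up bonded to a nitrogen, and we call this the substituted carbon at nitrogen path. Each path makes two new bonds, and the paths differ only in which partner each alkyne carbon takes.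

Before we look at the saddle points, we fix our terms: the bond orders are of Wiberg's kind, in the IAO basis and the charges are IAO charges, at B3LYP-D3(BJ)/def2-SVP. What stands open? Where are the reacting atoms at each transition state, how high is each barrier, and what separates the two saddle points?

We take the substituted carbon at carbon path and look at its two new bonds. The optimised saddle point has C4-C5 at 2.36 Å and N1-C6 at 2.36 Å at the transition state of the substituted carbon at carbon path. Now we move across to the other pairing of atoms. Its saddle point has C4-C6 at 2.32 Å and N1-C5 at 2.51 Å at the transition state of the substituted carbon at nitrogen path.

Next come the energies, and we state their terms once: the level is ωB97M-V/def2-TZVP//B3LYP-D3(BJ)/def2-SVP in the gas phase, the energies are given in electronic energy and a barrier is counted from the separated molecules, unless something else is named. How high is each barrier? In the calculation, the barrier in electronic energy above the separated molecules at ωB97M-V/def2-TZVP//B3LYP-D3(BJ)/def2-SVP in the gas phase on the substituted carbon at carbon path, 7.3 kcal/mol, and that on the substituted carbon at nitrogen path, 6.4 kcal/mol, are about the same. Written as a gap, the barrier in electronic energy above the separated molecules at ωB97M-V/def2-TZVP//B3LYP-D3(BJ)/def2-SVP in the gas phase of the substituted carbon at nitrogen path and that of the substituted carbon at carbon path lie 0.9 kcal/mol apart, which counts as about the same. For the verdict on the two paths, the substituted carbon at nitrogen path and the substituted carbon at carbon path lie too close to name a winner.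

What separates the two saddle points? We begin with the pair of new bonds on the substituted carbon at carbon path, and ask which of them has come further. Here, C4-C5 and N1-C6 are about equally far along at the transition state of the substituted carbon at carbon path. Looking at both saddle points on the whole, the transition state is early in both paths.

Now we turn to the charges on the two alkyne carbons. On one side we read -0.06 e on C5 at the transition state of the substituted carbon at carbon path and -0.23 e on C6. The same two carbons on the other side carry 0.00 e on C5 at the transition state of the substituted carbon at nitrogen path and -0.27 e on C6.

What about the far ends of the paths? The two products are `CCc1cn(C)nc1-c1ccc([N+](=O)[O-])cc1` and `CCc1cc(-c2ccc([N+](=O)[O-])cc2)nn1C`, and each has the five-membered ring closed. Between them, the reaction energy in electronic energy between the separate, relaxed molecules of the two sides at ωB97M-V/def2-TZVP//B3LYP-D3(BJ)/def2-SVP in the gas phase on the substituted carbon at carbon path, -114.6 kcal/mol, is higher than that on the substituted carbon at nitrogen path, -117.7 kcal/mol. Finally, we return to the two barriers and write them once again with the energies of the geometry's functional: the barrier in electronic energy above the separated molecules at B3LYP-D3(BJ)/def2-SVP in the gas phase on the substituted carbon at nitrogen path, 3.8 kcal/mol, is lower than that on the substituted carbon at carbon path, 5.4 kcal/mol.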